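`C1CC1[C:7]#[N+:3][O-:8].C1CC1[C:1]#[CH:4]`

I start with what is drawn. C7 carries a cyclopropyl group, and it is joined to N3, which carries O8. N3 has the formal plus charge and O8 the formal minus charge. In the other molecule, C1 carries a cyclopropyl group and C4, at the far end of the triple bond, carries a hydrogen. So each reacting end of the chain C7, N3, O8 has a partner on the triple bond.

The step as drawn is `C1CC1[C:7]#[N+:3][O-:8].C1CC1[C:1]#[CH:4]>>C1CC1[c:7]1[n:3][o:8][c:1](C2CC2)[cH:4]1`.

As drawn, from left to right, this step is a 1,3-dipolar cycloaddition of a nitrile oxide to an alkyne.

Two bonds form: C7-C4 and O8-C1. At the saddle point the reacting atoms form a ring of five atoms. I fix the geometry next. The saddle point and the minima on both sides were optimised at B3LYP-D3(BJ)/def2-SVP, and every other level is a single point on those structures.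

Three questions stay open. What does each other level do to the barrier? How high is the barrier at each level? What reaction energy does each level give?

Energies are given in electronic energy at B3LYP-D3(BJ)/def2-SVP in the gas phase and a barrier is counted from the separated molecules, unless something else is named.

I take the shifts one by one. I start on the same basis set: in electronic energy in the gas phase, the change from B3LYP-D3(BJ)/def2-SVP to B3LYP/def2-SVP//B3LYP-D3(BJ)/def2-SVP raises the barrier, counted from the separated molecules, by 5.2 kcal/mol. Now I swap the basis set: in electronic energy in the gas phase, the change from B3LYP-D3(BJ)/def2-SVP to B3LYP-D3(BJ)/6-31G(d)//B3LYP-D3(BJ)/def2-SVP lowers the barrier, counted from the separated molecules, by 1.9 kcal/mol. Next comes the other level on that basis set: in electronic energy in the gas phase, the change from B3LYP-D3(BJ)/def2-SVP to M06-2X/6-31G(d)//B3LYP-D3(BJ)/def2-SVP raises the barrier, counted from the separated molecules, by 3.4 kcal/mol. I go back to the basis set of the geometry's own level for one more: in electronic energy in the gas phase, the change from B3LYP-D3(BJ)/def2-SVP to ωB97X-D/def2-SVP//B3LYP-D3(BJ)/def2-SVP raises the barrier, counted from the separated molecules, by 3.6 kcal/mol. One level remains: in electronic energy in the gas phase, the change from B3LYP-D3(BJ)/def2-SVP to PBE0-D3(BJ)/def2-TZVP//B3LYP-D3(BJ)/def2-SVP raises the barrier, counted from the separated molecules, by 1.9 kcal/mol.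

Now the barriers themselves, in the same order. I anchor on the geometry's own level, with a barrier of 10.1 kcal/mol in electronic energy above the separated molecules at B3LYP-D3(BJ)/def2-SVP in the gas phase. The first single point gives a barrier of 15.3 kcal/mol in electronic energy above the separated molecules at B3LYP/def2-SVP//B3LYP-D3(BJ)/def2-SVP in the gas phase. The second gives a barrier of 8.2 kcal/mol in electronic energy above the separated molecules at B3LYP-D3(BJ)/6-31G(d)//B3LYP-D3(BJ)/def2-SVP in the gas phase. I write down a barrier of 13.5 kcal/mol in electronic energy above the separated molecules at M06-2X/6-31G(d)//B3LYP-D3(BJ)/def2-SVP in the gas phase for the third. The fourth brings a barrier of 13.7 kcal/mol in electronic energy above the separated molecules at ωB97X-D/def2-SVP//B3LYP-D3(BJ)/def2-SVP in the gas phase. The list closes with a barrier of 12.0 kcal/mol in electronic energy above the separated molecules at PBE0-D3(BJ)/def2-TZVP//B3LYP-D3(BJ)/def2-SVP in the gas phase.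

That leaves the two ends of the path. I take the same order again. The calculation arrives at a reaction energy that comes to -83.9 kcal/mol in electronic energy between the separate, relaxed molecules of the two sides at B3LYP-D3(BJ)/def2-SVP in the gas phase. The first single point gives a reaction energy that comes to -78.3 kcal/mol in electronic energy between the separate, relaxed molecules of the two sides at B3LYP/def2-SVP//B3LYP-D3(BJ)/def2-SVP in the gas phase. The second gives a reaction energy that comes to -87.2 kcal/mol in electronic energy between the separate, relaxed molecules of the two sides at B3LYP-D3(BJ)/6-31G(d)//B3LYP-D3(BJ)/def2-SVP in the gas phase. I note a reaction energy that comes to -90.7 kcal/mol in electronic energy between the separate, relaxed molecules of the two sides at M06-2X/6-31G(d)//B3LYP-D3(BJ)/def2-SVP in the gas phase for the third. The fourth brings a reaction energy that comes to -89.7 kcal/mol in electronic energy between the separate, relaxed molecules of the two sides at ωB97X-D/def2-SVP//B3LYP-D3(BJ)/def2-SVP in the gas phase. The list closes with a reaction energy that comes to -86.6 kcal/mol in electronic energy between the separate, relaxed molecules of the two sides at PBE0-D3(BJ)/def2-TZVP//B3LYP-D3(BJ)/def2-SVP in the gas phase.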